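`C[S:9]Cc1ccco1.C[S+:6](C)[CH3:5]`

Start with the two sulfurs. S9 carries a methyl group and a methylene group, and that methylene leads to a furan ring. The furan ring has five atoms, one of them oxygen. S6 carries three methyl groups and the formal positive charge, and C5 is one of those methyls. The step as drawn is `C[S:9]Cc1ccco1.C[S+:6](C)[CH3:5]>>C[S@@+:9](Cc1ccco1)[CH3:5].C[S:6]C`. The step drawn here, read from left to right, is a bimolecular transfer of an alkyl group from an onium salt to a sulfide. S9 takes up C5, so the S9-C5 bond forms and the C5-S6 bond breaks. The positive charge ends on S9, and S6 leaves as a neutral sulfide with two methyl groups.

The forecaster reasoned that each side holds one sulfide and one sulfonium, so the two ends should lie close in energy. The forecaster thought the furfuryl group would pull electron density from its sulfur harder than a methyl group would. That should leave the furfuryl sulfonium less stabilised than trimethylsulfonium, and it should leave S9 a weaker nucleophile than the sulfide on the other side. The step was therefore expected to end uphill.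

For the climb, the forecaster pictured a backside displacement at C5. It reasoned that the charge would only move from one sulfur to the other. It expected the solvent to treat both ends about equally. The forecaster argued that a strong carbon-sulfur bond must stretch while the incoming sulfur is still far away. It thought the barrier would rest on the cost of that stretched arrangement.

Now for the calculation. Unless something else is named, an energy here is an electronic energy at ωB97M-V/def2-TZVP on geometries from B3LYP-D3(BJ)/ma-def2-SVP (with p functions on hydrogen) in a conductor-like polarizable continuum model of acetonitrile and a barrier is counted from the separated molecules; the geometries were optimised in that medium too. The calculation finds a 26.0 kcal/mol barrier at ωB97M-V/def2-TZVP//B3LYP-D3(BJ)/ma-def2-SVP (with p functions on hydrogen) in a conductor-like polarizable continuum model of acetonitrile, in electronic energy, above the separated molecules. The blind forecast of 22.0 kcal/mol for the barrier in electronic energy above the separated molecules at ωB97M-V/def2-TZVP//B3LYP-D3(BJ)/ma-def2-SVP (with p functions on hydrogen) in a conductor-like polarizable continuum model of acetonitrile turned out 4.0 kcal/mol too low.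

That same saddle point can be quoted in other kinds of energy, starting from this bare electronic value. Zero-point energy is the vibrational energy a molecule keeps even at absolute zero. With that term in, the saddle point sits at a 25.9 kcal/mol barrier at ωB97M-V/def2-TZVP//B3LYP-D3(BJ)/ma-def2-SVP (with p functions on hydrogen) in a conductor-like polarizable continuum model of acetonitrile, in electronic energy with zero-point energy, above the separated molecules. Enthalpy comes next, with a 26.3 kcal/mol barrier at ωB97M-V/def2-TZVP//B3LYP-D3(BJ)/ma-def2-SVP (with p functions on hydrogen) in a conductor-like polarizable continuum model of acetonitrile, in enthalpy, above the separated molecules. Free energy follows, with a 35.7 kcal/mol barrier at ωB97M-V/def2-TZVP//B3LYP-D3(BJ)/ma-def2-SVP (with p functions on hydrogen) in a conductor-like polarizable continuum model of acetonitrile, in free energy (harmonic, 1 atm), above the separated molecules. Treating the low modes after Grimme gives a 37.3 kcal/mol barrier at ωB97M-V/def2-TZVP//B3LYP-D3(BJ)/ma-def2-SVP (with p functions on hydrogen) in a conductor-like polarizable continuum model of acetonitrile, in free energy (low modes after Grimme, 1 atm), above the separated molecules.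

Then the standard state is swapped. The harmonic treatment now gives a 33.8 kcal/mol barrier at ωB97M-V/def2-TZVP//B3LYP-D3(BJ)/ma-def2-SVP (with p functions on hydrogen) in a conductor-like polarizable continuum model of acetonitrile, in free energy (harmonic, 1 M), above the separated molecules. The low-mode treatment gives a 35.4 kcal/mol barrier at ωB97M-V/def2-TZVP//B3LYP-D3(BJ)/ma-def2-SVP (with p functions on hydrogen) in a conductor-like polarizable continuum model of acetonitrile, in free energy (low modes after Grimme, 1 M), above the separated molecules.

Back to bare electronic energy, the same structures can be rescored by other methods. Level after level on the same structures (the saddle point and the minima on both sides, from B3LYP-D3(BJ)/ma-def2-SVP (with p functions on hydrogen)), the barrier in electronic energy above the separated molecules in a conductor-like polarizable continuum model of acetonitrile reads 18.0 kcal/mol at B3LYP-D3(BJ)/ma-def2-SVP (with p functions on hydrogen), 25.1 kcal/mol at M06-2X/def2-TZVP, 26.4 kcal/mol at ωB97X-D/def2-TZVP and 26.0 kcal/mol at ωB97M-V/def2-TZVP.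

That leaves the place where the step leads. The path ends with a reaction energy of 2.7 kcal/mol at ωB97M-V/def2-TZVP//B3LYP-D3(BJ)/ma-def2-SVP (with p functions on hydrogen) in a conductor-like polarizable continuum model of acetonitrile, in electronic energy, between the minima at the two ends of the path. The geometry's own method gives a reaction energy of 1.9 kcal/mol at B3LYP-D3(BJ)/ma-def2-SVP (with p functions on hydrogen) in a conductor-like polarizable continuum model of acetonitrile, in electronic energy, between the minima at the two ends of the path. The two sides show a reaction energy of 2.7 kcal/mol at ωB97M-V/def2-TZVP//B3LYP-D3(BJ)/ma-def2-SVP (with p functions on hydrogen) in a conductor-like polarizable continuum model of acetonitrile, in electronic energy, between the separate, relaxed molecules of the two sides. The blind forecast of 2.0 kcal/mol for the reaction energy in electronic energy between the separate, relaxed molecules of the two sides at ωB97M-V/def2-TZVP//B3LYP-D3(BJ)/ma-def2-SVP (with p functions on hydrogen) in a conductor-like polarizable continuum model of acetonitrile turned out 0.7 kcal/mol too low, which counts as a hit.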